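`[CoH:1]<-1(<-[C-]#[O+])(<-[C-]#[O+])(<-[P:5](C)(C)c2ccccc2)<-[CH2:3]=[CH:4]1CN1[C@@H](c2ccccc2CC1)C1CCCCC1`

We begin with the groups next to Co1: the hydride H1 and the alkene C3-C4, held side-on. C4 also carries the aminomethyl arm, a tetrahydroisoquinoline with a cyclohexyl group beside its nitrogen. We write the step on the board: `[CoH:1]<-1(<-[C-]#[O+])(<-[C-]#[O+])(<-[P:5](C)(C)c2ccccc2)<-[CH2:3]=[CH:4]1CN1[C@@H](c2ccccc2CC1)C1CCCCC1>>[Co:1](<-[C-]#[O+])([C@H:4]([CH3:3])CN1[C@H](C2CCCCC2)c2c(cccc2)CC1)(<-[P:5](C)(c1ccccc1)C)<-[C-]#[O+]`

The ligands on Co1 at the start include dimethylphenylphosphine and two carbon monoxide ligands. What happens here is a hydride shift from cobalt to the end carbon of a bound alkene. C3-H1 forms, and Co1-H1 and Co1-C3 pass into an agostic contact. The drawing omits it, but at the end H1 and C3 are still held by Co1, an agostic contact. We keep these labels in view as we go. Both energies and geometries were obtained with OrbMol v2, a neural network potential; OrbMol v2 imitates ωB97M-V/def2-TZVPD, and a small network taught at this level on like steps corrected both geometries and energies. The complex was computed as a singlet at all three points.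

The forecaster was given the structures, the type of step, the method and a remark on the start, and no number. The forecaster reasoned that the saturated hydride gave up its electron count on insertion, and it judged that loss the main cost, only partly repaid by the new carbon-hydrogen bond. It expected the carbonyls to draw density from the metal and loosen the hydride, while the phosphine weakened the Co1-H1 bond and fed the electron-poor product. It reasoned that the alkene needed little reorganisation, and it therefore looked for a modest barrier. It judged that the secondary alkyl carbon and its amine arm added some crowding, and that the nitrogen could not chelate, the ring being too small. It expected a hydrogen to lean toward the vacant site in an agostic contact and win back part of the cost, leaving the end slightly uphill. It expected the saddle point to be a compact cyclic arrangement, with H1 still firmly on the metal, Co1-H1 stretched only a little and C3-H1 still long.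

Now we set the forecast aside and read the energies off the board. Gas-phase electronic energy is meant, measured from the starting form. The computation returns a 1.6 kcal/mol barrier. The barrier rests on a single initial conformer. The forecast of 9.0 kcal/mol for the barrier turned out 7.4 kcal/mol too high. The end lies 1.7 kcal/mol below the start, and on end minus start the forecaster offered 3.0 kcal/mol, which is 4.7 kcal/mol too high. That leaves an activation barrier of 3.3 kcal/mol for the way back. One barrier of the step, forward or back, is near the method's error. Zero-point energy is missing from the electronic energies, and a hydrogen moves in this step.

Next we follow the moving hydrogen between cobalt and carbon. C3-H1 runs from 1.66 Å at the top of the barrier to 1.24 Å in the final form, and for C3-H1 at the saddle point the forecast was 1.70 Å, 0.04 Å too long. Co1-H1 moves from 1.47 Å through 1.49 Å at the top of the barrier to 1.61 Å, and the guess for Co1-H1 at the transition state, 1.53 Å, lay 0.04 Å too long. What keeps the metal on the carbon framework meanwhile? Co1-C3 runs from 2.20 Å in the starting form to 2.13 Å at the top of the barrier and to 2.14 Å in the final form, and Co1-C4 passes from 2.09 Å at the top of the barrier to 1.99 Å in the final form. What happens to the alkene itself? C4-C3 is 1.36 Å in the starting form, 1.40 Å at the top of the barrier and 1.46 Å in the final form. And the phosphine? Co1-P5 moves from 2.20 Å through 2.17 Å at the top of the barrier to 2.13 Å, and at the start P5 stands opposite H1 on Co1, and at the end it still stands opposite H1. What shape do we draw for the top? At the start the alkene is already lined up with the bond from Co1 to H1. The angle Co1-H1-C3 measures 85° at the top of the barrier, and at the top of the barrier the angle C4-Co1-H1 comes to 89°. We finish with a note at the foot of the board: one arrangement of the ligands was computed, and no other reactive group of the molecule was tested.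

The calculation did not choose which carbon ends on cobalt; the drawing set it.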